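The ring of six reacting atoms at the saddle point is where the bonds change, and the step that holds it is drawn as `C/[CH:4]=[CH:5]/[CH:8]=[CH2:1].CC(C)OC[CH:6]=[O:7]>>CC(C)OC[C@H:6]1[CH2:1][CH:8]=[CH:5][C@@H:4](C)[O:7]1`. Which atoms are they? C1, C8, C5 and C4 make up the carbon chain of `[CH2:1]=[CH:8]/[CH:5]=[CH:4]/C`, and C6 and O7 are the aldehyde carbon and oxygen of `CC(C)OC[CH:6]=[O:7]`. What has to change? C1-C6 forms, C4-O7 forms, and the ring of `CC(C)OC[C@H:6]1[CH2:1][CH:8]=[CH:5][C@@H:4](C)[O:7]1` closes. C1-C8 drops to a single bond, C5-C4 drops to a single bond, C6-O7 drops to a single bond, and C8-C5 rises to a double bond. As drawn, from left to right, this step is a hetero-Diels-Alder reaction of a diene with a heterodienophile. The saddle point of this step is endo.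

The saddle point and the minima on both sides were optimised at B3LYP-D3(BJ)/def2-SVP, and every other level is a single point on those geometries. The level is B3LYP-D3(BJ)/def2-SVP in the gas phase, the energies are given in electronic energy and a barrier is counted from the separated molecules, unless something else is named. Two things have to be known: how high is the barrier at each level, and how far does each value stand from that of the geometry's own level?

The starting value from the calculation is a barrier of 14.6 kcal/mol above the separated molecules, in electronic energy at B3LYP-D3(BJ)/def2-SVP in the gas phase. What comes out when the dispersion term is left off? That single point gives a barrier of 22.6 kcal/mol above the separated molecules, in electronic energy at B3LYP/def2-SVP//B3LYP-D3(BJ)/def2-SVP in the gas phase. And with the dispersion term kept and the basis set changed? This single point yields a barrier of 18.6 kcal/mol above the separated molecules, in electronic energy at B3LYP-D3(BJ)/def2-TZVP//B3LYP-D3(BJ)/def2-SVP in the gas phase. Three further levels remain to be asked. One returns a barrier of 15.4 kcal/mol above the separated molecules, in electronic energy at PBE0-D3(BJ)/def2-TZVP//B3LYP-D3(BJ)/def2-SVP in the gas phase. The next brings a barrier of 21.4 kcal/mol above the separated molecules, in electronic energy at ωB97X-D/def2-TZVP//B3LYP-D3(BJ)/def2-SVP in the gas phase. The last on these geometries gives a barrier of 16.7 kcal/mol above the separated molecules, in electronic energy at M06-2X/6-31G(d)//B3LYP-D3(BJ)/def2-SVP in the gas phase.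

What about the energy of the whole step, from the two molecules to the ring? The calculation begins here with a reaction energy that comes to -29.1 kcal/mol between the separate, relaxed molecules of the two sides, in electronic energy at B3LYP-D3(BJ)/def2-SVP in the gas phase. Then comes a reaction energy that comes to -23.0 kcal/mol between the separate, relaxed molecules of the two sides, in electronic energy at B3LYP/def2-SVP//B3LYP-D3(BJ)/def2-SVP in the gas phase. Next stands a reaction energy that comes to -22.0 kcal/mol between the separate, relaxed molecules of the two sides, in electronic energy at B3LYP-D3(BJ)/def2-TZVP//B3LYP-D3(BJ)/def2-SVP in the gas phase. The fourth value is a reaction energy that comes to -32.1 kcal/mol between the separate, relaxed molecules of the two sides, in electronic energy at PBE0-D3(BJ)/def2-TZVP//B3LYP-D3(BJ)/def2-SVP in the gas phase. The fifth is a reaction energy that comes to -28.2 kcal/mol between the separate, relaxed molecules of the two sides, in electronic energy at ωB97X-D/def2-TZVP//B3LYP-D3(BJ)/def2-SVP in the gas phase. The sixth is a reaction energy that comes to -35.8 kcal/mol between the separate, relaxed molecules of the two sides, in electronic energy at M06-2X/6-31G(d)//B3LYP-D3(BJ)/def2-SVP in the gas phase.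

Now the distances between the barriers, each measured from the geometry's own level. What does the dispersion term contribute? At B3LYP-D3(BJ)/def2-SVP, in electronic energy, the D3(BJ) dispersion term lowers the barrier, counted from the separated molecules, by 8.0 kcal/mol. What does the change of basis set bring? Going from B3LYP-D3(BJ)/def2-SVP to B3LYP-D3(BJ)/def2-TZVP//B3LYP-D3(BJ)/def2-SVP, in electronic energy in the gas phase, raises the barrier, counted from the separated molecules, by 4.0 kcal/mol. And the next level in line? Going from B3LYP-D3(BJ)/def2-SVP to PBE0-D3(BJ)/def2-TZVP//B3LYP-D3(BJ)/def2-SVP, in electronic energy in the gas phase, moves the barrier, counted from the separated molecules, by 0.8 kcal/mol: the two values count as about the same. Two levels are still open. Going from B3LYP-D3(BJ)/def2-SVP to ωB97X-D/def2-TZVP//B3LYP-D3(BJ)/def2-SVP, in electronic energy in the gas phase, raises the barrier, counted from the separated molecules, by 6.8 kcal/mol. For the last of them, going from B3LYP-D3(BJ)/def2-SVP to M06-2X/6-31G(d)//B3LYP-D3(BJ)/def2-SVP, in electronic energy in the gas phase, raises the barrier, counted from the separated molecules, by 2.1 kcal/mol.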